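`CC(C)(C)OC[C@@:9]1(F)[N:6]=[N:1]1`

Notes to self on this one. C9 is the ring carbon: it carries a fluorine and a methylene group, and that methylene is bonded to an ether oxygen whose other partner is a tert-butyl group. N6 and N1 carry nothing beyond the ring. The step as drawn: `CC(C)(C)OC[C@@:9]1(F)[N:6]=[N:1]1>>CC(C)(C)OC[C:9]F.[N:6]#[N:1]`. As drawn, from left to right, this step is a loss of dinitrogen from a diazirine to a carbene. Left side, one molecule: `CC(C)(C)OC[C:9]1(F)[N:6]=[N:1]1`, a three-membered ring of C9, N6 and N1, with a double bond drawn between the two nitrogens. C9 has four neighbours here: fluorine, the methylene carbon, N6 and N1. Right side, two molecules. One is the carbene `CC(C)(C)OC[C:9]F`, where C9 has two neighbours, fluorine and the methylene carbon. The other is dinitrogen, `[N:6]#[N:1]`, with N6 and N1 joined by a triple bond as drawn. No atom on either side has a formal charge, and C9 bears no hydrogen on either side. No pair of atoms unbonded on the left is bonded on the right: N6 and N1 are neighbours in the ring too. C9-N6 breaks and C9-N1 breaks, and the three-membered ring is gone on the product side. Reaction energies are differences between the separate, relaxed molecules of the two sides; electronic energies in the gas phase are used throughout; the geometries come from B3LYP-D3(BJ)/def2-SVP and stay the same at both levels. The reaction energy of this step is 14.0 kcal/mol at B3LYP-D3(BJ)/def2-SVP, 6.9 kcal/mol at ωB97M-V/def2-TZVP; the shift is -7.1 kcal/mol. In this class, with 107 steps counted, the median shift is -6.2 kcal/mol and eight of ten fall between -6.8 kcal/mol and -5.3 kcal/mol; this step is among those counted and lies under that span. For a further step of this class, the class's rule gives its reaction energy at ωB97M-V/def2-TZVP as the one at B3LYP-D3(BJ)/def2-SVP less 6.2 kcal/mol, give or take 0.9 kcal/mol, that span's farthest reach from its median; that margin is on the change of level alone. Worked on this step, 14.0 kcal/mol less 6.2 kcal/mol makes 7.8 kcal/mol; the value computed at ωB97M-V/def2-TZVP is 6.9 kcal/mol; the difference, 0.9 kcal/mol, is inside the margin; since the margin is the span's longer side, a step beyond the end nearer the median can still lie inside it.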